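At the reactant end of the path every bond stands as drawn on the left of the scheme, and the discussion can start from that drawing alone. The whole step is written as `C[C:1](C)=[S+:7][O-:4].O=C/[CH:5]=[CH:8]/C(F)(F)F>>C[C:1]1(C)[S:7][O:4][C@H:5](C=O)[C@H:8]1C(F)(F)F`.

The step drawn here, read from left to right, is a 1,3-dipolar cycloaddition of a sulfine (a thiocarbonyl oxide) to an alkene.

The left-hand molecule is a chain of three atoms, C1, S7 and O4. C1 carries two methyl groups and is double-bonded to S7, S7 bears a formal positive charge, and O4 bears a formal negative charge. In the second molecule C5 and C8 share a double bond; C5 carries the aldehyde group and C8 carries the trifluoromethyl group.

The product is a ring of five atoms, closed through C1, S7, O4, C5 and C8, and it carries no formal charges. Two bonds form: C1-C8 is a new bond joining the dimethyl carbon to the carbon with the trifluoromethyl group, and O4-C5 is a new bond joining the oxygen to the carbon with the aldehyde group. C1-S7 drops to a single bond, and C8-C5 drops to a single bond. S7-O4 is drawn as a single bond on both sides. The aldehyde group stands outside the ring as a substituent on C5, drawn the same way on both sides of the scheme.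

The path discussed here passes through a transition state in which the reacting atoms form a ring of five atoms, and its shape is endo, with the aldehyde's carbonyl group s-trans to the reacting C8-C5 double bond.

The drawing leaves several matters open. Where along the path does the transition state lie? How high is the barrier? Do C1-C8 and O4-C5 change together, or one after the other?

Two conventions apply to all that comes next. Energies are given in electronic energy at B3LYP-D3(BJ)/def2-SVP in the gas phase, unless something else is named, and a barrier is counted from the complex of the two partners. Bond orders are Wiberg bond orders in the IAO basis and charges are IAO charges.

The place to inspect is the top of the climb, and the thing to look at there is the pair of forming bonds. The transition state lies at 49% of the stretch of the path in which the bonds change. 49% into the stretch of the path in which the bonds change, the electronic energy at B3LYP-D3(BJ)/def2-SVP in the gas phase stands at 20.6 kcal/mol above the complex of the two partners; C1-C8 is 2.28 Å long (bond order 0.37), O4-C5 is 2.06 Å long (0.35). Judged by how far the bond changes have come, the transition state is early. Which of the two forming bonds has come further at this point? At the transition state, C1-C8 and O4-C5 are about equally far along.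

The height of this summit is the next matter. The calculation arrives at a barrier in electronic energy above the complex of the two partners at B3LYP-D3(BJ)/def2-SVP in the gas phase that comes to 20.6 kcal/mol. Beside it stands a barrier in electronic energy above the complex of the two partners at ωB97M-V/def2-TZVP//B3LYP-D3(BJ)/def2-SVP in the gas phase that comes to 29.1 kcal/mol.

The question of sequence concerns the whole stretch and calls for a look at each bond in turn. C1-C8 is half changed at 57% of the stretch of the path in which the bonds change, and O4-C5 is half changed at 59% of that stretch. Along the path C1-C8 and O4-C5 change together. The path runs in one stage.

Past the transition state, the same two distances and bond orders are the ones to read again, now on the far slope of the profile.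

97% into the stretch of the path in which the bonds change, the electronic energy at B3LYP-D3(BJ)/def2-SVP in the gas phase stands at 11.3 kcal/mol below the complex of the two partners; C1-C8 is 1.72 Å long (bond order 0.90), O4-C5 is 1.52 Å long (0.89). At 97% of that stretch the path is not yet at its end: the energy there lies 14.5 kcal/mol above the minimum at the product end of the path. For the whole step the calculation gives a reaction energy in electronic energy between the minima at the two ends of the path at B3LYP-D3(BJ)/def2-SVP in the gas phase that comes to -25.8 kcal/mol. The def2-SVP basis is too small for the bonds of oxidised sulfur. B3LYP-D3(BJ)/def2-SVP puts this step's reaction energy too low: on the same geometries ωB97M-V/def2-TZVP gives -22.5 kcal/mol.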